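Which bonds change in this step, how high is its barrier, and what does that barrier say about a next step of its class?

In `C[C:1](/[CH:6]=[N:8]/c1cccc([N+](=O)[O-])c1)=[N+:9]=[N-:7]>>C[c:1]1[cH:6][n:8](-c2cccc([N+](=O)[O-])c2)[n:7][n:9]1`, a methyl group sits on C1, a phenyl ring with a nitro group in the meta position sits on N8, and C6 carries one hydrogen. The step drawn here, read from left to right, is a ring closure of an alpha-diazoimine to a 1,2,3-triazole.

The reactant is a single molecule, and the product is its isomer: no atom enters or leaves. C1 is the carbon of the diazo group; it bears the methyl group, is bonded to C6, and is double-bonded to N9. N9 is the central nitrogen of the diazo group and carries a formal positive charge, while N7 is its terminal nitrogen and carries a formal negative charge. C6 is the imine carbon and N8 the imine nitrogen, joined by the double bond N8-C6. The atoms N7, N9, C1, C6 and N8 form an open chain, with N7 at one end and N8 at the other, and these two ends are not bonded in the reactant.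

The step joins the two ends: N8-N7 forms. N8-C6 and C1-N9 drop to single bonds, and C6-C1 rises to a double bond. The product `C[c:1]1[cH:6][n:8](-c2cccc([N+](=O)[O-])c2)[n:7][n:9]1` holds a new five-membered ring made of C1, C6, N8, N7 and N9. N8 now bears C6, N7 and the aryl group, and the formal charges on N9 and N7 are gone.

Counted from the minimum at the reactant end of the path: electronic energies, gas phase, geometries from B3LYP-D3(BJ)/def2-SVP throughout. At B3LYP-D3(BJ)/def2-SVP this step's barrier is 7.0 kcal/mol, at ωB97M-V/def2-TZVP 9.3 kcal/mol: a move by +2.3 kcal/mol. Eight of ten of the 31 steps of its class computed alike show a move between +2.1 kcal/mol and +2.3 kcal/mol, with a median of +2.3 kcal/mol: this step lies at the upper edge of that span. The barrier at B3LYP-D3(BJ)/def2-SVP with the class's median added came within 0.2 kcal/mol of the barrier at ωB97M-V/def2-TZVP in eight of ten or more of these steps: allow for as much on a next step of the class. For this step the sum is 9.3 kcal/mol and the barrier at ωB97M-V/def2-TZVP 9.3 kcal/mol: 0.0 kcal/mol apart, within the allowance; without the median added the miss is 2.3 kcal/mol; this step is itself among the 31 steps counted.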